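In the reaction `C[C:6]1([CH:4]=[O:1])N[CH:7]1[OH:8]>>C/[C:6](N[CH:7]=[O:8])=[CH:4]/[OH:1]`, O1-H8 forms, O8-H8 breaks and C6-C7 breaks. The class of this step gathers steps that start from one molecule, drawn from two public data sets and recomputed at one level, in each of which, as here, a hydrogen-oxygen bond forms, a carbon-carbon bond breaks, a hydrogen-oxygen bond breaks, a carbon-carbon single bond becomes a double bond, a carbon-oxygen single bond becomes a double bond and a carbon-oxygen double bond becomes a single bond. Of a structure only the changing bonds, and which of them have an atom in common, decide on membership; 10 non-hydrogen atoms is the largest member's size.

The reactant is an aziridine, a three-membered ring of C6, C7 and one nitrogen atom that bears a hydrogen. C6 carries a methyl group and a formyl group, whose carbon C4 bears a hydrogen and is double-bonded to the oxygen O1. C7 carries one hydrogen and a hydroxyl group made up of O8 and H8. H8 is the one atom that changes its partner: O8-H8 breaks and O1-H8 forms. C6-C7 breaks as well; it is the ring bond that joins the two ring carbons, and the aziridine opens there. C7-O8 rises to a double bond, C6-C4 rises to a double bond, and C4-O1 drops to a single bond. At the saddle point the reacting atoms H8, O1, C4, C6, C7 and O8 form a ring of six atoms. The product is an open-chain formamide that carries an enol on its nitrogen: C7 now bears O8 as a carbonyl oxygen, C6 bears the methyl group and the nitrogen, and C4 bears a hydrogen and the new hydroxyl group.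

The two barriers told here count from the minimum at the reactant end of the path; in this class one molecule passes through the saddle point; all at B3LYP-D3(BJ)/def2-SVP, geometries and harmonic frequencies too, as an ideal gas at 298.15 K and 1 atm. To the electronic barrier are added the changes in zero-point energy and thermal enthalpy and the entropy term, which is minus the temperature times the change in entropy. A correction of -2.0 kcal/mol leads from this step's barrier of 7.0 kcal/mol in electronic energy to 5.0 kcal/mol in free energy. Among 31 steps of this class the correction runs from -4.3 kcal/mol to -1.4 kcal/mol in four cases of five, with -3.6 kcal/mol as its median; the step told here lies inside that range. To estimate a further step of this class, take 3.6 kcal/mol off its electronic barrier and expect to be within 2.2 kcal/mol, as for at least four in five counted steps. Tried on this step: 7.0 kcal/mol with 3.6 kcal/mol taken off comes to 3.4 kcal/mol; the calculation gives 5.0 kcal/mol: 1.6 kcal/mol off, inside the margin.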